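Student: How do I read this reaction from its structures, and what barrier do I take from it for a further reaction of its kind?

Tutor: Start with the groups at the reacting atoms, from the drawing: `CC(=O)OCc1cc[c:6](-[c:5]2[n:7][o:4][c:1](=O)[o:3]2)cn1>>CC(=O)OCc1cc[c:6]([N:7]=[C:5]=[O:3])cn1.O=[C:1]=[O:4]`. The step drawn here, read from left to right, is a loss of carbon dioxide from a dioxazolone to an isocyanate (the Lossen type).

C6 is a carbon of a pyridine ring, and its two ring neighbours each bear a hydrogen. One of those neighbours is bonded to the ring nitrogen. Para to C6 stands the ring carbon that carries the side chain, a methylene group bonded to the oxygen of an acetate ester. That ring carbon is also bonded to the ring nitrogen.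

C6 has a single bond to C5, and C5 belongs to the second ring of the reactant, the dioxazolone. This ring has five atoms: C5, N7, O4, C1 and O3. C5 has a double bond to N7 and a single bond to O3. N7 has a single bond to O4 and bears nothing further. C1 stands between O4 and O3 and carries a carbonyl oxygen outside the ring, which gives it three oxygens.

Now the bonds that change. Three bonds break: C6-C5, N7-O4 and C1-O3. The two ring bonds among these cut the dioxazolone into two fragments. One bond forms, C6-N7, so C6 exchanges C5 for N7 as its partner. C5-O3 rises to a double bond, and O4-C1 rises to a double bond. No bond of the side chain changes, and none within the pyridine ring.

The pyridine product has a new isocyanate group on C6, bonded through N7, with C5 now bearing double bonds to N7 and O3. C1 now bears double bonds to O4 and to its carbonyl oxygen, and these three atoms are the carbon dioxide.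

Both barriers count from the reactant at its lowest located minimum, at B3LYP-D3(BJ)/def2-SVP, with geometries and harmonic frequencies of that level, as an ideal gas at 298.15 K and 1 atm; in this class one molecule passes through the saddle point. The Gibbs free energy of activation is the electronic barrier plus the changes in zero-point energy and thermal enthalpy, plus the entropy term, which is minus the temperature times the change in entropy. The barrier goes from 42.1 kcal/mol in electronic energy to 37.8 kcal/mol in free energy: by -4.3 kcal/mol. By itself the entropy term is -1.8 kcal/mol: on one molecule's way to the saddle point, translation and nearly all rotation stay as they were. 233 reactions counted for the class: a median correction of -4.2 kcal/mol, four in five between -4.8 kcal/mol and -3.7 kcal/mol; here it lies inside that range. A margin of 0.6 kcal/mol around the electronic barrier less 4.2 kcal/mol took in at least four in five of these reactions: keep it for a further reaction. What the median correction gives here, 37.9 kcal/mol, misses the computed 37.8 kcal/mol by 0.1 kcal/mol: inside the margin.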